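Notes to self on the aldehyde plus diene series. Start with the drawing, here for the oxazol-2-yl member: `C/[CH:7]=[CH:3]\[CH:9]=[CH2:2].c1coc([CH:6]=[O:4])n1>>C[C@H:7]1[CH:3]=[CH:9][CH2:2][C@@H:6](c2ncco2)[O:4]1`. The diene is `[CH2:2]=[CH:9]/[CH:3]=[CH:7]\C`, the same in all five members. Its C7 end carries the methyl group, its C2 end is a plain methylene, and C3 and C9 are the inner carbons. The other partner is always an aldehyde: C6 is the carbonyl carbon, with one hydrogen and the varying group on it, and O4 is the carbonyl oxygen. Two bonds form, C2-C6 and C7-O4, and the reacting atoms make a ring of six atoms at the transition state. C9-C3 rises to a double bond, C2-C9 and C3-C7 each drop to a single bond, and C6-O4 drops to a single bond. The product for this member is `C[C@H]1C=CC[C@@H](c2ncco2)O1`.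

The group on C6 is what changes, and in every member it is bonded straight to a reacting atom. In `[O:4]=[CH:6]C(F)F`, the difluoromethyl member, the carbon on C6 bears two fluorines and one hydrogen. In `[O:4]=[CH:6]C1OCCO1` and `COC([CH:6]=[O:4])OC` that carbon bears two oxygens: in the 1,3-dioxolan-2-yl member they are tied into a five-membered ring, and in the dimethoxymethyl member each carries its own methyl. The acetoxymethyl member, `CC(=O)OC[CH:6]=[O:4]`, has a methylene on C6 and the ester oxygen on that methylene. In `[O:4]=[CH:6]c1ncco1`, C6 sits on the oxazole ring carbon flanked by the ring oxygen and the ring nitrogen. Sorted by what is drawn: two members with two oxygens on the attached carbon, one with two fluorines there, one with a single oxygen there, and one with that carbon inside an aromatic five-membered ring.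

From these structures the forecaster reasoned that the electronic effect of the group on C6 would set the barrier. The forecaster argued that anything pulling electron density from the carbonyl would lower it. The forecaster judged difluoromethyl the strongest inductive acceptor of the five and expected the lowest barrier there. The oxazol-2-yl group was expected next, since its ring and nitrogen should spread the developing charge. The acetoxymethyl group should come after that, with a moderate inductive pull from its ester oxygen. The two groups with two oxygens would come last, on the mistaken premise that their lone pairs should feed back into the carbonyl; in fact a saturated carbon lies between, and these groups are inductive acceptors. Following that mistaken premise, the forecaster thought that the compact 1,3-dioxolan-2-yl ring would donate less, and that the dimethoxymethyl group would carry the highest barrier.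

Now the numbers. The setting, unless another is named: electronic energy, ωB97M-V/def2-TZVP//B3LYP-D3(BJ)/def2-SVP, the gas phase, with a barrier measured from the separated molecules. Each member's transition state is the exo one; the endo paths are not compared here. On the barriers, the blind forecast that the barriers would rise in the order the difluoromethyl member, the oxazol-2-yl member, the acetoxymethyl member, the 1,3-dioxolan-2-yl member and the dimethoxymethyl member does not hold: in rising order of the barrier in electronic energy above the separated molecules at ωB97M-V/def2-TZVP//B3LYP-D3(BJ)/def2-SVP in the gas phase: the difluoromethyl member, 22.1 kcal/mol, and the 1,3-dioxolan-2-yl member, 22.9 kcal/mol, about the same; the dimethoxymethyl member, 26.5 kcal/mol, and the oxazol-2-yl member, 26.6 kcal/mol, about the same; the acetoxymethyl member, 28.6 kcal/mol. The series spans a range of 6.5 kcal/mol between the lowest and the highest value of the barrier in electronic energy above the separated molecules at ωB97M-V/def2-TZVP//B3LYP-D3(BJ)/def2-SVP in the gas phase in the series.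

Now the reaction energies. In rising order of the reaction energy in electronic energy between the separate, relaxed molecules of the two sides at ωB97M-V/def2-TZVP//B3LYP-D3(BJ)/def2-SVP in the gas phase: the difluoromethyl member, -36.5 kcal/mol; the 1,3-dioxolan-2-yl member, -35.0 kcal/mol; the dimethoxymethyl member, -33.5 kcal/mol; the acetoxymethyl member, -31.0 kcal/mol, and the oxazol-2-yl member, -30.8 kcal/mol, about the same. Does the reaction energy go along with the barrier here? Among the five members, in every pair that differs in both, the lower barrier in electronic energy above the separated molecules at ωB97M-V/def2-TZVP//B3LYP-D3(BJ)/def2-SVP in the gas phase goes with the lower reaction energy between the separate, relaxed molecules of the two sides; in one further pair the barrier differs though the reaction energy does not. Next, the two forming bonds at the saddle point.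

In the optimised structures one finds 2.05 Å for C2-C6 and 2.12 Å for C7-O4 at the transition state of the 1,3-dioxolan-2-yl member, 2.06 Å for C2-C6 and 2.13 Å for C7-O4 at the transition state of the difluoromethyl member and 2.08 Å for C2-C6 and 2.09 Å for C7-O4 at the transition state of the dimethoxymethyl member. Then come 2.10 Å for C2-C6 and 2.07 Å for C7-O4 at the transition state of the acetoxymethyl member and 2.14 Å for C2-C6 and 2.00 Å for C7-O4 at the transition state of the oxazol-2-yl member. Does the C2-C6 distance at the transition state go along with the barrier? Among the five members, in four of the five pairs that differ in both, the lower barrier in electronic energy above the separated molecules at ωB97M-V/def2-TZVP//B3LYP-D3(BJ)/def2-SVP in the gas phase goes with the shorter C2-C6 distance at the transition state, in the other one with the longer; in three further pairs the barrier differs though that distance does not. Now the other forming bond, C7-O4. Among the five members, in five of the six pairs that differ in both, the lower barrier in electronic energy above the separated molecules at ωB97M-V/def2-TZVP//B3LYP-D3(BJ)/def2-SVP in the gas phase goes with the longer C7-O4 distance at the transition state, in the other one with the shorter; in two further pairs the barrier differs though that distance does not. For how far each bond has come, bond orders are Wiberg bond orders in the IAO basis, at B3LYP-D3(BJ)/def2-SVP.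

The transition state is early in all five members. Take the 1,3-dioxolan-2-yl member: C2-C6 has covered 46% of the way to its product bond order at the transition state of the 1,3-dioxolan-2-yl member, and C7-O4 has covered 30% of the way to its product bond order. At the transition state of the 1,3-dioxolan-2-yl member, C2-C6 is further along than C7-O4. Then the oxazol-2-yl member: C2-C6 has covered 42% of the way to its product bond order at the transition state of the oxazol-2-yl member, and C7-O4 has covered 38% of the way to its product bond order. C2-C6 and C7-O4 are about equally far along at the transition state of the oxazol-2-yl member.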